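Which bonds have to be made and broken in `CC(C)(C)[N+:8](=[CH2:7])[O-:3].N#C[C:4](C#N)=[CH2:1]>>CC(C)(C)[N:8]1[CH2:7][C:4](C#N)(C#N)[CH2:1][O:3]1`, and what does the calculation give for this step?

C7-C4 and O3-C1 are new bonds, the two that have to be made. What has to break is one bond of each drawn double bond: C7-N8 drops to a single bond, and C4-C1 drops to a single bond. The step drawn here, read from left to right, is a 1,3-dipolar cycloaddition of a nitrone to an alkene.

The nitrone is `[CH2:7]=[N+:8]([O-:3])C(C)(C)C`. Its C7 is a methylene carbon, N8 bears the tert-butyl group and O3, and the drawing places a formal positive charge on N8 and a formal negative charge on O3. The alkene is `[CH2:1]=[C:4](C#N)C#N`, with a methylene end at C1 and two cyano groups on C4. The new bonds join the methylene carbon of the nitrone to the cyano-bearing carbon of the alkene, and the nitrone oxygen to the methylene end of the alkene. The product is `CC(C)(C)[N:8]1[CH2:7][C:4](C#N)(C#N)[CH2:1][O:3]1`, a neutral isoxazolidine with a saturated ring of five atoms. In this ring, O3 stands between N8 and C1, and C4 stands between C7 and C1 with its two cyano groups. N8 carries the tert-butyl group and has no formal charge, and O3 has none either.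

All energies are electronic energies in the gas phase; the geometries come from B3LYP-D3(BJ)/def2-SVP and stay the same at both levels; a reaction energy is the difference between the separate, relaxed molecules of the two sides. For this step the calculation gives a reaction energy of -29.7 kcal/mol at M06-2X/def2-TZVP and of -31.4 kcal/mol at ωB97M-V/def2-TZVP; that is a shift of -1.7 kcal/mol. In this class, with 482 steps counted, the shift has a median of -1.6 kcal/mol, eight of ten from -2.5 kcal/mol to -0.8 kcal/mol; this step, one of those counted, lies inside that span. With a further step of this class in hand, the estimate of the reaction energy at ωB97M-V/def2-TZVP is the value at M06-2X/def2-TZVP less 1.6 kcal/mol, allowing 0.9 kcal/mol, as far as that span reaches from the median; such a margin covers the move from one level to the other and says nothing of the error left at the second. On this step: -29.7 kcal/mol less 1.6 kcal/mol gives -31.3 kcal/mol; the calculation at ωB97M-V/def2-TZVP has -31.4 kcal/mol; the difference, 0.1 kcal/mol, is inside the margin.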